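`Cc1ccc([C:6]([CH2:4][O:5][CH:8]=[CH2:9])=[CH2:1])cc1`

Six atoms carry every bond change of this step: C1, C6, C4, O5, C8 and C9. In the reactant `Cc1ccc([C:6]([CH2:4][O:5][CH:8]=[CH2:9])=[CH2:1])cc1` they stand as an open chain. C1 is the methylene end of a double bond to C6, and C6 also bears the tolyl ring and the methylene carbon C4. C4 is joined through the ether oxygen O5 to the vinyl group made of C8 and C9. The two ends of this chain, C1 and C9, are both terminal alkene carbons. In the product `Cc1ccc([C:6](=[CH2:4])[CH2:1][CH2:9][CH:8]=[O:5])cc1` the C9-C1 bond forms and the O5-C4 bond breaks. C8-O5 rises to a double bond, which gives the aldehyde, and C4-C6 rises to a double bond. C9-C8 drops to a single bond, and C6-C1 drops to a single bond. At the saddle point the reacting atoms form a ring of six atoms in a chair shape. The tolyl ring itself takes no part in the changes as drawn.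

How high is the barrier of this step, and how does that number depend on the level chosen for the energy? The saddle point and the minima on both sides were optimised at B3LYP-D3(BJ)/def2-SVP, and every other level is a single point on those geometries. As to the convention, what follows is electronic energy at B3LYP-D3(BJ)/def2-SVP in the gas phase wherever nothing else is named, with each barrier counted from the minimum at the reactant end of the path.

The dispersion term of the geometry's own level comes before the other levels: at B3LYP-D3(BJ)/def2-SVP, in electronic energy, the D3(BJ) dispersion term lowers the barrier, counted from the minimum at the reactant end of the path, by 3.1 kcal/mol. What does each of the other levels do to the barrier? To begin the series, set against B3LYP-D3(BJ)/def2-SVP, PBE0-D3(BJ)/def2-SVP//B3LYP-D3(BJ)/def2-SVP raises the barrier, counted from the minimum at the reactant end of the path, by 2.1 kcal/mol, both in electronic energy in the gas phase. As the second entry, set against B3LYP-D3(BJ)/def2-SVP, PBE0-D3(BJ)/def2-TZVP//B3LYP-D3(BJ)/def2-SVP moves the barrier, counted from the minimum at the reactant end of the path, by 0.8 kcal/mol, which counts as about the same, both in electronic energy in the gas phase. Next in the series, set against B3LYP-D3(BJ)/def2-SVP, M06-2X/def2-TZVP//B3LYP-D3(BJ)/def2-SVP raises the barrier, counted from the minimum at the reactant end of the path, by 4.8 kcal/mol, both in electronic energy in the gas phase. For the remaining level, set against B3LYP-D3(BJ)/def2-SVP, ωB97X-D/6-311+G(d,p)//B3LYP-D3(BJ)/def2-SVP raises the barrier, counted from the minimum at the reactant end of the path, by 3.7 kcal/mol, both in electronic energy in the gas phase.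

The barriers themselves stand side by side as follows: with the saddle point and the minima on both sides kept as optimised at B3LYP-D3(BJ)/def2-SVP, the barrier in electronic energy above the minimum at the reactant end of the path in the gas phase comes to 25.2 kcal/mol at B3LYP-D3(BJ)/def2-SVP, 28.3 kcal/mol at B3LYP/def2-SVP, 30.0 kcal/mol at M06-2X/def2-TZVP, 27.3 kcal/mol at PBE0-D3(BJ)/def2-SVP, 26.1 kcal/mol at PBE0-D3(BJ)/def2-TZVP and 28.9 kcal/mol at ωB97X-D/6-311+G(d,p).

How do the aldehyde and the ether compare in energy? The geometry's own level yields a reaction energy in electronic energy between the minima at the two ends of the path at B3LYP-D3(BJ)/def2-SVP in the gas phase that comes to -17.4 kcal/mol. The single points begin with a reaction energy in electronic energy between the minima at the two ends of the path at B3LYP/def2-SVP//B3LYP-D3(BJ)/def2-SVP in the gas phase that comes to -16.2 kcal/mol. Then come a reaction energy in electronic energy between the minima at the two ends of the path at PBE0-D3(BJ)/def2-SVP//B3LYP-D3(BJ)/def2-SVP in the gas phase that comes to -18.9 kcal/mol and a reaction energy in electronic energy between the minima at the two ends of the path at PBE0-D3(BJ)/def2-TZVP//B3LYP-D3(BJ)/def2-SVP in the gas phase that comes to -19.1 kcal/mol. The series closes with a reaction energy in electronic energy between the minima at the two ends of the path at M06-2X/def2-TZVP//B3LYP-D3(BJ)/def2-SVP in the gas phase that comes to -16.5 kcal/mol and a reaction energy in electronic energy between the minima at the two ends of the path at ωB97X-D/6-311+G(d,p)//B3LYP-D3(BJ)/def2-SVP in the gas phase that comes to -21.0 kcal/mol.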